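Let us put both reactions on the board and read what sits where. The dipole is `c1ccc([C:6]#[N+:5][CH2-:7])cc1`, the methoxycarbonyloxy alkyne is `COC(=O)OC[C:9]#[CH:1]`, and the trifluoromethyl alkyne is `FC(F)(F)C[C:9]#[CH:1]`. We draw one of the two reactions as `c1ccc([C:6]#[N+:5][CH2-:7])cc1.COC(=O)OC[C:9]#[CH:1]>>COC(=O)OC[C:9]1=[CH:1][C:6](c2ccccc2)=[N:5][CH2:7]1`. Two bonds form, C6-C1 and C7-C9. The terminal carbon C1 carries only its hydrogen. C6 bears the phenyl ring, and C7 is the methylene end of the dipole. C9 carries a methylene, and that methylene carries the group we change: the methoxycarbonyloxy group in one member, the trifluoromethyl group in the other. The change stands one carbon away from a reacting atom, and the dipole is the same in both. The product `COC(=O)OCC1=CC(c2ccccc2)=NC1` holds a five-membered ring.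

The forecaster reasoned that this nitrile ylide is a strongly nucleophilic dipole. It reasoned that such a dipole should add faster to an electron-poorer alkyne. The forecaster judged the trifluoromethyl group the stronger withdrawing group of the two. The forecaster expected the trifluoromethyl member to have the lower barrier by a small margin.

Barriers are counted from the separated molecules; unless something else is named they are given in electronic energy, in the gas phase, at ωB97M-V/def2-TZVP//B3LYP-D3(BJ)/def2-SVP. The blind forecast that the trifluoromethyl member would have the lower barrier does not hold: the barrier in electronic energy above the separated molecules at ωB97M-V/def2-TZVP//B3LYP-D3(BJ)/def2-SVP in the gas phase for the trifluoromethyl member, 7.4 kcal/mol, is higher than that for the methoxycarbonyloxy member, 6.0 kcal/mol. On the size of the gap, the blind forecast of 1.2 kcal/mol for the gap by which the trifluoromethyl member would lie below the other, both barriers taken in electronic energy above the separated molecules at ωB97M-V/def2-TZVP//B3LYP-D3(BJ)/def2-SVP in the gas phase, came out 2.6 kcal/mol too large. Written as one difference between the members, the barrier in electronic energy above the separated molecules at ωB97M-V/def2-TZVP//B3LYP-D3(BJ)/def2-SVP in the gas phase of the methoxycarbonyloxy member lies 1.4 kcal/mol below that of the trifluoromethyl member. Let us also write the same pair of barriers from the geometry step on the board. The barrier in electronic energy above the separated molecules at B3LYP-D3(BJ)/def2-SVP in the gas phase for the methoxycarbonyloxy member, 2.9 kcal/mol, is lower than that for the trifluoromethyl member, 4.6 kcal/mol.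

Now we turn to the transition states. Bond orders are Wiberg bond orders in the IAO basis and charges are IAO charges, at B3LYP-D3(BJ)/def2-SVP. The varied group hangs on the C9 side of the alkyne. The bond to ask about now is C7-C9. C7-C9 at the transition state of the methoxycarbonyloxy member, 2.61 Å, is longer than that bond at the transition state of the trifluoromethyl member, 2.55 Å. C6-C1 stands at the other end of the alkyne, and we read it in each member beside C7-C9. C6-C1 at the transition state of the methoxycarbonyloxy member, 2.41 Å, is shorter than C7-C9, 2.61 Å. C6-C1 at the transition state of the trifluoromethyl member, 2.44 Å, is shorter than C7-C9, 2.55 Å, and in the calculation at the transition state of the trifluoromethyl member, C7-C9 and C6-C1 are about equally far along. How far along the path do the two members stand? The transition state is early in both members. The remaining quantities at the saddle point go on one line of the board. The two members are about the same in the C6-C1 distance, the charge on C6, the charge on C7, the charge on C1 and the charge on C9, all at the transition state.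

Where does the step end? The reaction energy in electronic energy between the separate, relaxed molecules of the two sides at ωB97M-V/def2-TZVP//B3LYP-D3(BJ)/def2-SVP in the gas phase for the trifluoromethyl member, -97.9 kcal/mol, is higher than that for the methoxycarbonyloxy member, -99.1 kcal/mol.

And does the C7-C9 distance at the transition state go along with the barrier here?

In this pair the lower barrier in electronic energy above the separated molecules at ωB97M-V/def2-TZVP//B3LYP-D3(BJ)/def2-SVP in the gas phase goes with the longer C7-C9 distance at the transition state.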